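`C[CH:1](C(O)(O)[C:13](O)=[O:8])[OH:10]>>C[C:1](C(O)(O)[CH:13](O)[OH:8])=[O:10]` is the first reaction and `N[C:2]1=[N:9]C[CH:3](O)[N:12]1N>>N/[C:2]([N:9]1C[CH:3]1O)=[N:12]\N` is the second. In the reactant of the first reaction, C1 is a secondary alcohol carbon: it carries a methyl group, the hydrogen H1, the hydroxyl oxygen O10 and a bond to an unlabelled carbon that bears two hydroxyl groups of its own. O10 carries H10, the hydrogen of that alcohol group. At the other end of the chain, C13 is the carbon of a carboxylic acid group, with O8 as its carbonyl oxygen and an unlabelled hydroxyl group as its other oxygen. The remaining hydrogens of this reactant sit on the methyl group and on the unlabelled hydroxyl oxygens.

In the reactant of the second reaction, the named atoms all lie in a five-membered ring. C2 is the ring carbon that carries an amino group and stands double-bonded to N9. N9 links C2 to an unlabelled methylene group. C3 is the ring carbon next to that methylene group, and it carries a hydroxyl group and a hydrogen. N12 is the ring nitrogen between C3 and C2, and it carries a further amino group through a nitrogen-nitrogen bond. The hydrogens of this reactant sit on the two amino groups, on the methylene group, on C3 and on the hydroxyl oxygen. Neither drawing has a formal charge on any atom.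

Now the changes in the chain with the carboxylic acid group. Two hydrogens change place there. H1 goes from carbon to carbon: C1-H1 breaks and C13-H1 forms. H10 goes from oxygen to oxygen: O10-H10 breaks and O8-H10 forms. C1-O10 rises to a double bond, and C13-O8 drops to a single bond. The reacting atoms C1, H1, C13, O8, H10 and O10 form a ring of six atoms at the transition state. The product therefore has a ketone at C1, with the methyl group still attached. The alcohol group and the carboxylic acid group are both gone, and C13 now bears the former H1, two hydroxyl groups and the bond to the unlabelled carbon. That unlabelled carbon keeps both of its hydroxyl groups from start to end.

The ring reaction moves a carbon between two nitrogens, and every hydrogen stays on its atom. C3-N12 breaks and C3-N9 forms. N12-C2 rises to a double bond, and C2-N9 drops to a single bond. The four atoms C3, N9, C2 and N12 form the ring of the transition state. The five-membered ring of the reactant is gone, and a three-membered ring of N9, C3 and the methylene carbon stands in the product. C3 still carries its hydroxyl group and its hydrogen. C2 now lies outside the ring, with its amino group, a single bond to N9 and a double bond to N12. N12 keeps its amino group, and the nitrogen-nitrogen bond is there at both ends of the reaction.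

Side by side, the drawings share one feature of their bonding: each loses one double bond and gains a new one. In the first reaction both are carbon-oxygen double bonds, at opposite ends of the chain. In the second reaction both are carbon-nitrogen double bonds, and they share one carbon atom. The elements at the changing bonds differ: carbon, oxygen and hydrogen in the first reaction, carbon and nitrogen in the second. The rings differ too. The first reaction has no ring in its reactant or its product, and its carbon chain remains whole. The second reaction has a ring at both ends, of five atoms at the start and of three at the end. Each reaction also carries hydroxyl groups that take no part in the bond changes. Across the two drawings, one or more of the bonds that form or break in the first reaction end at a hydrogen atom, in the second reaction none does; both start from one molecule and end as one; the two are paired because their electronic barriers lie within 5.0 kcal/mol, their heavy atoms within three, they share no molecule and are not of one class.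

The level is ωB97M-V/def2-TZVP on geometries from B3LYP-D3(BJ)/def2-SVP in the gas phase throughout; each barrier is counted from the minimum at the reactant end of the path. A frequency calculation at B3LYP-D3(BJ)/def2-SVP gives the zero-point and thermal terms; the temperature is 298.15 K.

The barrier of the first reaction, kind by kind, in kcal/mol: 70.5 (electronic energy), 64.6 (with zero-point energy), 64.4 (enthalpy), 65.0 (free energy, harmonic, 1 atm), 64.8 (free energy, low modes after Grimme, 1 M). The barrier of the second reaction, kind by kind, in kcal/mol: 67.3 (electronic energy), 65.1 (with zero-point energy), 65.2 (enthalpy), 64.9 (free energy, harmonic, 1 atm), 64.9 (free energy, low modes after Grimme, 1 M).

Moving the standard state from 1 atm to 1 M leaves both free-energy barriers as they are: in each reaction one species goes in and one saddle point comes out. Apart from the standard state, the last step moves the first reaction's barrier by -0.2 and the second's by 0.0 kcal/mol: the low modes' treatment after Grimme.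

In electronic energy the first reaction's barrier is the higher by 3.2 kcal/mol; in free energy (low modes after Grimme, 1 M) the two lie within 1.0 kcal/mol of each other: the gap has closed to within that mark. Zero-point energy changes the first reaction's barrier less the second's by -3.7, the step to enthalpy by -0.3, the step to free energy by +0.9 and the last step by -0.2 kcal/mol: -3.3 kcal/mol in all, from +3.2 kcal/mol in electronic energy to -0.1 kcal/mol in free energy (low modes after Grimme, 1 M); a plus raises the first reaction's barrier against the second's. Of the four steps zero-point energy moves the gap most; in 74 of every 100 pairs of this kind (a hydrogen at the changing bonds in one reaction alone; both from one molecule to one) chosen as this one is, computed alike, in which one step leads at all, the same step leads; the parts of zero-point energy and of the step to free energy have opposite signs. Zero-point energy shifts the first reaction's barrier by -5.9 and the second reaction's by -2.2 kcal/mol; the lower of the two steps is the first reaction's.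

In the chain drawn with the carboxylic acid group, C1-H1 sits on the alcohol carbon, next to the methyl group. As drawn, the first reaction starts with eight bonds to hydrogen, the second with eight. Above 2,500 cm-1 the first reaction has eight modes in the reactant and six at the saddle point, the second eight and eight; in both the first count equals the number of bonds to hydrogen atoms; the first reaction has two such modes fewer at its saddle point and two bonds to hydrogen that break, C1-H1 and O10-H10; the second reaction has none fewer and none that breaks. The first reaction's zero-point step has -9.4 from the modes above 2,500 cm-1 and +3.5 kcal/mol from all other modes together, the second's +0.2 and -2.4 kcal/mol: the part of the modes above 2,500 cm-1 is the lower in the first reaction. In this pair, as in 79 of 100 of its kind, the lower zero-point step is that of the reaction with a hydrogen among the atoms whose bonds form or break; here every pair of the kind is counted, whichever step leads, and only the two zero-point steps are compared. The modes above 2,500 cm-1 are the stretches of the bonds to hydrogen; in the first reaction the two bonds to hydrogen that break have no such stretch at the saddle point, and these stretches' zero-point energy comes off the barrier; of the gap of 9.6 kcal/mol that the modes above 2,500 cm-1 put between the two zero-point steps, all other modes together close 5.9 kcal/mol again.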